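The question is how high the barrier of this step stands, and on what that number depends. In `Fc1cccc([N:1]=[N+:7]=[N-:4])c1.CO[CH:8]=[CH2:2]>>CO[C@@H:8]1[N:1](c2cccc(F)c2)[N:7]=[N:4][CH2:2]1`, N1 carries the fluorophenyl ring, N7 stands in the middle of the azide chain, and N4 ends that chain and bears no group. On the other partner, C8 carries the methoxy group, and C2 is the methylene end of the double bond. Two bonds form, N1-C8 and N4-C2. C8-C2 drops to a single bond, and so does N1-N7. N1, N7, N4, C2 and C8 then make up a ring of five atoms. As drawn, from left to right, this step is a 1,3-dipolar cycloaddition of an azide to an alkene.

From the structures alone one would expect the climb to pay for bending the linear azide toward the ring and for pyramidalising both alkene carbons. The forecaster reasoned that the methoxy group should push electron density toward C2, and that the fluorinated ring should lower the empty orbital of the azide a little. The forecaster reasoned that two pi bonds would be traded for two sigma bonds, and that this exchange should release energy. The forecaster judged the new ring to be weakly bonded, and it expected that to keep the gain moderate.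

Now for the numbers. Here the level is ωB97M-V/def2-TZVP//B3LYP-D3(BJ)/def2-SVP in the gas phase, energies are told in electronic energy and a barrier is measured from the separated molecules, save where something else is named. The calculation gives a barrier of 19.4 kcal/mol in electronic energy above the separated molecules at ωB97M-V/def2-TZVP//B3LYP-D3(BJ)/def2-SVP in the gas phase. Concerning the climb, the blind forecast of 22.0 kcal/mol for the barrier in electronic energy above the separated molecules at ωB97M-V/def2-TZVP//B3LYP-D3(BJ)/def2-SVP in the gas phase was 2.6 kcal/mol too high.

That figure belongs to one starting point. A second starting point is the complex of the two partners, the minimum at the reactant end of the path. The same saddle point shows a barrier of 22.7 kcal/mol in electronic energy above the complex of the two partners at ωB97M-V/def2-TZVP//B3LYP-D3(BJ)/def2-SVP in the gas phase.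

The level of theory is the next thing to vary, with every geometry left as it stands. With the saddle point and the minima on both sides kept as optimised at B3LYP-D3(BJ)/def2-SVP, the barrier in electronic energy above the separated molecules in the gas phase comes to 12.3 kcal/mol at B3LYP-D3(BJ)/def2-SVP, 12.3 kcal/mol at PBE0-D3(BJ)/def2-SVP, 16.6 kcal/mol at ωB97X-D/def2-SVP and 19.4 kcal/mol at ωB97M-V/def2-TZVP. Each shift is taken against the level that produced the geometries. In electronic energy in the gas phase, the change from B3LYP-D3(BJ)/def2-SVP to PBE0-D3(BJ)/def2-SVP//B3LYP-D3(BJ)/def2-SVP moves the barrier, counted from the separated molecules, by 0.0 kcal/mol: the two values count as about the same. In electronic energy in the gas phase, the change from B3LYP-D3(BJ)/def2-SVP to ωB97X-D/def2-SVP//B3LYP-D3(BJ)/def2-SVP raises the barrier, counted from the separated molecules, by 4.3 kcal/mol.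

What remains is where the step leads, the ring product. The path ends with a -28.6 kcal/mol reaction energy in electronic energy between the minima at the two ends of the path at ωB97M-V/def2-TZVP//B3LYP-D3(BJ)/def2-SVP in the gas phase. Its two ends also show a -23.3 kcal/mol reaction energy in electronic energy between the minima at the two ends of the path at B3LYP-D3(BJ)/def2-SVP in the gas phase. The separate molecules give a -31.9 kcal/mol reaction energy in electronic energy between the separate, relaxed molecules of the two sides at ωB97M-V/def2-TZVP//B3LYP-D3(BJ)/def2-SVP in the gas phase. For the end of the path, the blind forecast of -26.0 kcal/mol for the reaction energy in electronic energy between the separate, relaxed molecules of the two sides at ωB97M-V/def2-TZVP//B3LYP-D3(BJ)/def2-SVP in the gas phase was 5.9 kcal/mol too high.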